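Exam question: follow the reaction `Cl[C:1]#[N+:7][O-:6].CC[C:3](C(F)F)=[O:8]>>CC[C@@:3]1(C(F)F)[O:6][N:7]=[C:1](Cl)[O:8]1` from the reactant end to the product end, and state where its transition state lies and how high its barrier stands.

Two bonds have to be made: C1-O8 forms between the carbon that carries chlorine and the carbonyl oxygen, and O6-C3 forms between the oxygen on N7 and the carbonyl carbon. No bond breaks in the drawing. C1-N7 is drawn triple on the left and double on the right, and O8-C3 drops to a single bond.

In `Cl[C:1]#[N+:7][O-:6]` the chain runs from chlorine through C1 and N7 to O6, with a positive formal charge on N7 and a negative one on O6. In `CC[C:3](C(F)F)=[O:8]` C3 carries an ethyl group, a difluoromethyl group and the double bond to O8. The product `CC[C@@:3]1(C(F)F)[O:6][N:7]=[C:1](Cl)[O:8]1` holds a ring of five atoms. Going round it one meets C3, O6, N7, C1 and O8. In it N7 and O6 carry no formal charge, the chlorine stays on C1, and the ethyl and difluoromethyl groups stay on C3.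

The step drawn here, read from left to right, is a 1,3-dipolar cycloaddition of a nitrile oxide to a carbonyl group.

Three things are open: where the transition state lies on the path, how high it stands, and how far the two forming bonds have come there.

Energies are given in electronic energy at B3LYP-D3(BJ)/def2-SVP in the gas phase and a barrier is counted from the complex of the two partners, unless something else is named. Charges are IAO charges and bond orders are Wiberg bond orders in the IAO basis.

The atoms to watch on the way are C1 and O8, and O6 and C3, the two pairs that have to join. Once 23% of the stretch of the path in which the bonds change lies behind, the electronic energy at B3LYP-D3(BJ)/def2-SVP in the gas phase has come to 11.2 kcal/mol above the complex of the two partners; C1-O8 measures 2.15 Å (bond order 0.14), O6-C3 measures 2.25 Å (0.17).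

Where does the transition state lie? The transition state is reached at 36% of the stretch of the path in which the bonds change.

How high is the barrier? The calculation gives a barrier of 12.5 kcal/mol at B3LYP-D3(BJ)/def2-SVP in the gas phase, in electronic energy, above the complex of the two partners. Beside it stands a barrier of 13.5 kcal/mol at ωB97M-V/def2-TZVP//B3LYP-D3(BJ)/def2-SVP in the gas phase, in electronic energy, above the complex of the two partners.

How far have the two forming bonds come at this transition state? At the transition state the two forming bonds stand, on average, at 27% of their change in bond order; under 40% counts as early and over 60% as late, so it is early; the per cent of the stretch measures something else, the place on the way.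

Along the path the bonds change in one stage.

Look again at C1 and O8, and at O6 and C3. Once 99% of the stretch of the path in which the bonds change lies behind, the electronic energy at B3LYP-D3(BJ)/def2-SVP in the gas phase has come to 27.3 kcal/mol below the complex of the two partners; C1-O8 measures 1.39 Å (bond order 1.01), O6-C3 measures 1.54 Å (0.86).

The point at 99% of that stretch is not the path's end: its energy stands 6.9 kcal/mol above the minimum at the product end of the path. The step has a -34.2 kcal/mol reaction energy at B3LYP-D3(BJ)/def2-SVP in the gas phase, in electronic energy, between the minima at the two ends of the path. B3LYP-D3(BJ)/def2-SVP puts this step's reaction energy too high: on the same geometries ωB97M-V/def2-TZVP gives -43.4 kcal/mol.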